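The structures as drawn are `C[C:1](=O)[OH:5]` and `C=[C:7]=[CH:4]C`, giving `C=[C:7]([C:1](C)=O)[C@@H:4](C)[OH:5]`. In the acid, C1 is the carbonyl carbon: it bears a methyl group, the doubly bonded oxygen and the hydroxyl oxygen O5. In the allene, C7 is the middle carbon of the cumulated system, flanked by a terminal methylene group and by C4, which bears one hydrogen and a methyl group. In the product, C7 holds the acetyl group through C1, keeps its double bond to the methylene carbon, and is singly bonded to C4, now a stereocentre with the hydroxyl group on it.

The bookkeeping reads off directly. C1-C7 forms, O5-C4 forms, and C1-O5 breaks. C4-C7 drops to a single bond. The hydroxyl group keeps its hydrogen on both sides of the equation. The four reacting atoms C1, O5, C4 and C7 make up a ring of four atoms at the saddle point.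

What remains open is the geometry within that ring. How close are the two new contacts, and how stretched is the bond that is given up? The calculation gives C1-C7 at 1.68 Å and O5-C4 at 2.12 Å and C1-O5 at 1.62 Å at the transition state.

How far each bond has changed is a question for bond orders; charges are IAO charges and bond orders are Wiberg bond orders in the IAO basis, at B3LYP-D3(BJ)/def2-SVP on the data set's geometries. Which of the two new bonds has come further? On that measure C1-C7 has made 68% of its change in bond order at the transition state, and O5-C4 has made 28% of its change in bond order. C1-C7 is further along than O5-C4 at the transition state. For the bond of the acid, C1-O5 has made 40% of its change in bond order at the transition state, and at the transition state, C1-C7 is further along than C1-O5. What has become of the allene double bond inside the ring? The calculation gives a bond order of 1.26 for C4-C7 at the transition state.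

How is charge spread over the ring? The calculation assigns a charge of 0.45 e on C1 and a charge of -0.58 e on O5, while the two allene carbons carry a charge of 0.09 e on C4 and a charge of -0.05 e on C7.

Where does the saddle point stand between the two sides as a whole? In the calculation, the three forming and breaking bonds have made 45% of their change in bond order on average, and the transition state is central.

The energies need a convention: unless something else is named, an energy here is an electronic energy at B3LYP-D3/TZVP in the gas phase, and a barrier is counted from the separate reactants, each as the data set optimised it on its own. The energies are the RGD1 data set's own, at B3LYP-D3/TZVP; the set assigned the saddle point to this reaction with a trained classifier and reports no path followed from it at a DFT level; bond orders and charges are ours, at B3LYP-D3(BJ)/def2-SVP on the data set's geometries. How high is the climb to this four-membered arrangement? The calculation gives a 49.2 kcal/mol barrier in electronic energy at B3LYP-D3/TZVP in the gas phase (above the separate reactants, each as the data set optimised it on its own). How do the two sides compare? The calculation gives a reaction energy of -19.9 kcal/mol in electronic energy at B3LYP-D3/TZVP in the gas phase (between the molecules of the two sides, each as the data set optimised it on its own). For the back reaction the calculation gives a reverse barrier of 69.1 kcal/mol in electronic energy at B3LYP-D3/TZVP in the gas phase (above the product as the data set optimised it on its own). A second calculation, at the more reliable ωB97M-V/def2-TZVP//B3LYP-D3(BJ)/def2-SVP and with each molecule at its lowest located minimum, gives this step a forward barrier of 59.1 kcal/mol.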